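`[N-:9]=[N+:5]=[O:2].CC(C)(C)OC(=O)[C:8](C)=[CH2:7]>>CC(C)(C)OC(=O)[C@@:8]1(C)[N:9]=[N:5][O:2][CH2:7]1`

`[N-:9]=[N+:5]=[O:2].C[C:8](C1CCC1)=[CH2:7]>>C[C@:8]1(C2CCC2)[N:9]=[N:5][O:2][CH2:7]1`

The two reactions shown share their class: either one, taken from left to right as drawn, is a 1,3-dipolar cycloaddition of nitrous oxide to an alkene.

Same in both the tert-butoxycarbonyl member and the cyclobutyl member: the left-hand side holds nitrous oxide, the chain N9, N5, O2, with a formal negative charge on N9 and a formal positive charge on N5. Next to it stands an alkene with the double bond C7-C8. C7 is a terminal methylene carbon; C8 carries a methyl group and one other group. The right-hand side is a single molecule in each case, with a ring of five atoms running C8, N9, N5, O2, C7 and back to C8, and no formal charges. Two new bonds to note: O2-C7 forms and N9-C8 forms. C7-C8 drops to a single bond, and O2-N5 drops to a single bond. The one changed group is that other group on C8: an ester group joined through its carbonyl carbon in the tert-butoxycarbonyl member, a four-membered carbon ring joined through one ring carbon in the cyclobutyl member. On each side it is bonded directly to C8, an atom whose bonds change: an alkene carbon on the left-hand side, a ring carbon bonded to N9 and C7 on the right-hand side.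

The four reaction energies are computed at B3LYP-D3(BJ)/def2-SVP for the gas phase; structures are not part of the comparison: reactants and products are those of B3LYP-D3(BJ)/def2-SVP, and so are the harmonic frequencies; both reaction energies are defined alike: the difference between the separate, relaxed molecules of the two sides, with the left-hand side subtracted; lower means more negative or less positive, and a lower member is named only where the two differ by more than 1.0 kcal/mol; in the free energies the temperature is 298.15 K and each molecule is an ideal gas at 1 atm; two molecules end as one in both reactions: translation and rotation are given up for vibration, a loss of entropy that the free energy counts and the electronic energy does not.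

The tert-butoxycarbonyl member has a reaction energy of -4.1 kcal/mol in electronic energy, the cyclobutyl member one of -9.0 kcal/mol; the difference comes to 4.9 kcal/mol, and the lower value belongs to the cyclobutyl member.

In free energy the reaction energy of the tert-butoxycarbonyl member is 9.7 kcal/mol and that of the cyclobutyl member 5.3 kcal/mol; the difference comes to 4.4 kcal/mol, and the lower value belongs to the cyclobutyl member.

The difference, the cyclobutyl member's reaction energy less the tert-butoxycarbonyl member's, is what a formal exchange would cost or give: the cyclobutyl member's reaction forwards together with the tert-butoxycarbonyl member's backwards.

On going from electronic energy to free energy the reaction energy of the tert-butoxycarbonyl member shifts by +13.8 kcal/mol, the one of the cyclobutyl member by +14.3 kcal/mol; with its sign, the difference is -4.9 kcal/mol before and -4.4 kcal/mol after the change, 0.5 kcal/mol apart.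

The count for this class covers 104 pairs built from 119 reactions: the median sizes are 14.4 kcal/mol for the shift of a reaction energy and 0.5 kcal/mol for the change of a difference; in eight pairs out of ten the change stays at 1.0 kcal/mol or less; ranking is possible in electronic energy for 76 pairs: in free energy the ranking comes out the same in 69, opposite in none, too close to call in 7; this pair was itself counted.

For one more pair from the class, no correction is applied: the difference in electronic energy is taken over in free energy, and eight times out of ten that misses by 1.0 kcal/mol or less; the ranking is kept in 69 of 76 ranked pairs; the 0.5 kcal/mol of a difference compares with 14.4 kcal/mol for a reaction energy on its own: at least double; the 1.0 kcal/mol reflects how the differences scatter, not how accurate the harmonic treatment is.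

Carried over unchanged, this pair's difference would be off by 0.5 kcal/mol, within the 1.0 kcal/mol allowed; in electronic energy as in free energy, the lower reaction energy belongs to the cyclobutyl member.

How often such an estimate holds was counted on some computed cases of the class; for further cases it may hold less often.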